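The reactant `[H]/N=C\[C:1]1=[CH:4][CH:7](O)[CH2:8]1` is a four-membered carbon ring made up of C1, C4, C7 and C8. C1 and C4 share the ring's double bond. C1 also carries an imine group outside the ring, C7 carries a hydroxyl group, and C8 is a methylene carbon. In the product `[H]/N=C\C(=C)/C=C\O` the ring is gone and the same four carbons form an open chain.

The bond changes can be read from the two drawings. C7-C8 breaks. C7-C4 rises to a double bond, C1-C4 drops to a single bond, and C8-C1 rises to a double bond. The reacting atoms are the four ring atoms themselves.

The forecaster reasoned that this is an electrocyclic ring opening. It expected the two end carbons to rotate in the same sense while the pi bond migrates, so that the path would have a single transition state with nothing in between. The forecaster thought that an oxygen lone pair on C7 would assist the stretching of the ring bond and would conjugate with the diene in the open chain. The imine group was expected to extend conjugation in the product and to bring a further lowering of the barrier. The forecaster concluded that the barrier should lie below that of an unsubstituted ring. It pictured the ring bond partly stretched and the end carbons partway through their rotation at the saddle point, and it would therefore place that point midway between the two ends.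

Two conventions are needed for the path: energies are given in electronic energy at B3LYP-D3(BJ)/def2-SVP in the gas phase, unless something else is named, and a barrier is counted from the minimum at the reactant end of the path, and bond orders are Wiberg bond orders in the IAO basis.

The quantity to watch is the separation of the hydroxyl-bearing carbon from the methylene carbon. Near the reactant end, 5% into the stretch of the path in which the bonds change, the electronic energy at B3LYP-D3(BJ)/def2-SVP in the gas phase stands at 16.5 kcal/mol above the minimum at the reactant end of the path; C7-C8 is 1.80 Å long (bond order 0.89).

The next question is where the top of the profile lies. In the calculation, the transition state lies at 50% of the stretch of the path in which the bonds change. Regarding its character, the blind forecast that the transition state would be central holds: judged by how far the bond changes have come, the transition state is central.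

The height of that point is the central number of this case. The optimised path shows a barrier in electronic energy above the minimum at the reactant end of the path at B3LYP-D3(BJ)/def2-SVP in the gas phase that comes to 37.5 kcal/mol. A single-point evaluation on the same geometries yields a barrier in electronic energy above the minimum at the reactant end of the path at ωB97M-V/def2-TZVP//B3LYP-D3(BJ)/def2-SVP in the gas phase that comes to 41.6 kcal/mol. The blind forecast of 28.0 kcal/mol for the barrier in electronic energy above the minimum at the reactant end of the path at B3LYP-D3(BJ)/def2-SVP in the gas phase was 9.5 kcal/mol too low.

What remains of the ring bond close to the product end? There, 98% into the stretch of the path in which the bonds change, the electronic energy at B3LYP-D3(BJ)/def2-SVP in the gas phase stands at 13.4 kcal/mol above the minimum at the reactant end of the path; C7-C8 is 2.55 Å long (bond order 0.12).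

As to the form of the profile, the blind forecast that the path would run in one stage holds: the path runs in one stage.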